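Two groups to keep track of here: an ethyl group and a bromine atom. The ethyl group belongs to `CCC=[C:8]=[O:1]`, a ketene whose central carbon C8 is doubly bonded to O1 on one side and to an unlabelled outer carbon on the other. That outer carbon carries the ethyl group and one hydrogen, which places the ethyl group next to C8, one carbon away from it. The bromine belongs to `O=[C:6]=[CH:4]Br`, also a ketene, whose central carbon C6 is doubly bonded to an unlabelled oxygen on one side and to the outer carbon C4 on the other. C4 carries the bromine and one hydrogen, which places the bromine directly on a reacting atom.

The whole reaction as drawn: `CCC=[C:8]=[O:1].O=[C:6]=[CH:4]Br>>CC/C=[C:8]1\[O:1][C:6](=O)[C@H:4]1Br`. Two bonds form: C4-C8 joins the outer carbon of the bromine-bearing ketene to the central carbon of the ethyl-bearing ketene, and C6-O1 joins the central carbon of the bromine-bearing ketene to the oxygen of the ethyl-bearing ketene. C4-C6 drops to a single bond, and C8-O1 drops to a single bond. The double bond from C8 to the ethyl-bearing carbon stays as drawn, and so does the double bond from C6 to its unlabelled oxygen.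

The product `CC/C=[C:8]1\[O:1][C:6](=O)[C@H:4]1Br` has a four-membered ring. Its ring members are C4, C6, O1 and C8. C6 is now a ring carbonyl carbon attached to the ring oxygen O1. C4 lies between C6 and C8 and still holds the bromine and its hydrogen. C8 carries a double bond out of the ring, and the ethyl group ends up on the far carbon of that double bond, outside the ring.

A card of this reaction's class is counted over 47 reactions that we have computed ourselves, each with a path that joins its two ends; each is, as drawn, a [2+2] cycloaddition of two ketenes to a 4-alkylidene beta-lactone (the diketene type); all of them pair two ketenes with at most one group each, and have a halogen as their varied group. At ωB97M-V/def2-TZVP//B3LYP-D3(BJ)/def2-SVP in the gas phase, all energies are electronic; a barrier counts from the separated molecules. The card's barriers have a median of 13.7 kcal/mol; eight of ten lie between 9.3 kcal/mol and 18.6 kcal/mol. As an estimate for a member left out, the median of the others has a mean absolute error of 2.9 kcal/mol; for 40% of the members it lies within two kcal/mol. Made without this reaction, the estimate is 13.6 kcal/mol. Its calculated barrier is 18.5 kcal/mol. Among the card's barriers this one lies at the upper edge of the span that holds eight of ten. The estimate is 4.9 kcal/mol too low; this miss is larger than the card's mean error, 2.9 kcal/mol. At the saddle point, C4-C8 measures 1.64 Å to 1.92 Å in eight of ten of the card's reactions, 1.78 Å by the card's estimate and 1.79 Å in the calculation; C6-O1 measures 2.35 Å to 2.60 Å in eight of ten of the card's reactions, 2.44 Å by the card's estimate and 2.51 Å in the calculation. By how far its bonds have changed, this is an early transition state.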